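`c1ccc([N+:4](=[CH2:1])[O-:2])cc1.COC(=O)C[C:8]#[CH:5]`

The ring in which the bonds change holds five atoms at the saddle point: C1, N4, O2, C5 and C8. They come from the two molecules of the reaction as drawn: `c1ccc([N+:4](=[CH2:1])[O-:2])cc1.COC(=O)C[C:8]#[CH:5]>>COC(=O)C[C:8]1=[CH:5][O:2][N:4](c2ccccc2)[CH2:1]1`.

As drawn, from left to right, this step is a 1,3-dipolar cycloaddition of a nitrone to an alkyne.

Which atoms meet? The methylene end C1 of the nitrone meets C8, the internal alkyne carbon that carries the side chain with the ester group, and the oxygen O2 meets the terminal carbon C5. Two bonds form, C1-C8 and O2-C5. C1-N4 drops to a single bond, and C8-C5 drops to a double bond. The phenyl group stays on N4.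

How high is the barrier to this ring closure, and what does the reaction energy come to? The saddle point and the minima on both sides were optimised at B3LYP-D3(BJ)/def2-SVP, and every other level here is a single point on those geometries. Unless the sentence names something else, read every energy as electronic energy at B3LYP-D3(BJ)/def2-SVP in the gas phase and every barrier as measured from the separated molecules. For the climb to the saddle point, the calculation gives a 2.4 kcal/mol barrier at B3LYP-D3(BJ)/def2-SVP in the gas phase, in electronic energy, above the separated molecules. The step as a whole comes with a -56.3 kcal/mol reaction energy at B3LYP-D3(BJ)/def2-SVP in the gas phase, in electronic energy, between the separate, relaxed molecules of the two sides.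

What do these numbers become with the same basis set and another functional? The step now has a -64.3 kcal/mol reaction energy at PBE0-D3(BJ)/def2-SVP//B3LYP-D3(BJ)/def2-SVP in the gas phase, in electronic energy, between the separate, relaxed molecules of the two sides. The saddle point carries a 1.3 kcal/mol barrier at PBE0-D3(BJ)/def2-SVP//B3LYP-D3(BJ)/def2-SVP in the gas phase, in electronic energy, above the separated molecules. Beside it stands an 11.1 kcal/mol barrier at PBE0-D3(BJ)/def2-SVP//B3LYP-D3(BJ)/def2-SVP in the gas phase, in electronic energy, above the complex of the two partners. Keep basis-set superposition in mind: with a double-zeta basis, partners that sit close use each other's basis functions, so the complex and the saddle point both come out a few kcal/mol too low relative to the separated molecules.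

Set against B3LYP-D3(BJ)/def2-SVP, PBE0-D3(BJ)/def2-SVP//B3LYP-D3(BJ)/def2-SVP lowers the barrier, counted from the separated molecules, by 1.1 kcal/mol; both barriers are in electronic energy in the gas phase.

What happens when the functional of the geometry is paired with another basis set? This single point yields a -56.3 kcal/mol reaction energy at B3LYP-D3(BJ)/6-31G(d)//B3LYP-D3(BJ)/def2-SVP in the gas phase, in electronic energy, between the separate, relaxed molecules of the two sides. For the saddle point it has a 1.6 kcal/mol barrier at B3LYP-D3(BJ)/6-31G(d)//B3LYP-D3(BJ)/def2-SVP in the gas phase, in electronic energy, above the separated molecules. Its counterpart is a 12.4 kcal/mol barrier at B3LYP-D3(BJ)/6-31G(d)//B3LYP-D3(BJ)/def2-SVP in the gas phase, in electronic energy, above the complex of the two partners.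

Set against B3LYP-D3(BJ)/def2-SVP, B3LYP-D3(BJ)/6-31G(d)//B3LYP-D3(BJ)/def2-SVP moves the barrier, counted from the separated molecules, by 0.8 kcal/mol: the two values count as about the same; both barriers are in electronic energy in the gas phase.

That basis set can also go with a third functional. The saddle point then carries a 5.2 kcal/mol barrier at M06-2X/6-31G(d)//B3LYP-D3(BJ)/def2-SVP in the gas phase, in electronic energy, above the separated molecules. For the whole step the computed value is a -59.6 kcal/mol reaction energy at M06-2X/6-31G(d)//B3LYP-D3(BJ)/def2-SVP in the gas phase, in electronic energy, between the separate, relaxed molecules of the two sides. Set against B3LYP-D3(BJ)/def2-SVP, M06-2X/6-31G(d)//B3LYP-D3(BJ)/def2-SVP raises the barrier, counted from the separated molecules, by 2.8 kcal/mol; both barriers are in electronic energy in the gas phase.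

The last level in the series differs from the geometry's own in functional and basis set alike. What does it say of the same saddle point? The calculation arrives at a 10.1 kcal/mol barrier at ωB97X-D/def2-TZVP//B3LYP-D3(BJ)/def2-SVP in the gas phase, in electronic energy, above the separated molecules. The step there comes with a -53.1 kcal/mol reaction energy at ωB97X-D/def2-TZVP//B3LYP-D3(BJ)/def2-SVP in the gas phase, in electronic energy, between the separate, relaxed molecules of the two sides. Set against B3LYP-D3(BJ)/def2-SVP, ωB97X-D/def2-TZVP//B3LYP-D3(BJ)/def2-SVP raises the barrier, counted from the separated molecules, by 7.7 kcal/mol; both barriers are in electronic energy in the gas phase.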